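`Br/[CH:9]=[CH:6]/[CH:4]=[CH2:8].C[C:2]1=[CH:1]CCC1=O`

Two bonds have to be made: C8-C2 forms and C9-C1 forms. Nothing breaks outright. I check the partners. The diene is `C=C/C=C/Br`, with labels `Br/[CH:9]=[CH:6]/[CH:4]=[CH2:8]`. C9 carries the bromine. C8 is the free methylene end. The other partner is `CC1=CCCC1=O`, with labels `C[C:2]1=[CH:1]CCC1=O`. Its ring has five atoms. C2 carries the methyl group and sits next to the carbonyl carbon. C1 is the other end of the ring double bond.

Now the bookkeeping of the double bonds. C8-C4 drops to a single bond. C6-C9 drops to a single bond. C2-C1 drops to a single bond. C4-C6 rises to a double bond. The product is `C[C@@:2]12[CH2:8][CH:4]=[CH:6][C@H:9](Br)[C@@H:1]1CCC2=O`. A new carbocycle is fused onto the old one along C2-C1. Good, the atoms are all placed.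

At the saddle point the reacting atoms form a ring of six atoms, and the shape is endo. I take that as settled and move on.

The geometries of the saddle point and of the minima on both sides come from B3LYP-D3(BJ)/def2-SVP. The other levels are single points on those structures. Before any energy I fix my convention: the level is B3LYP-D3(BJ)/def2-SVP in the gas phase and the energies are given in electronic energy, unless something else is named; a barrier is counted from the separated molecules.

What do I want to know? How high is the barrier at the geometry's own level? By how much does the number differ once the basis set is exchanged, with everything else kept? By how much once the functional is exchanged?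

Shifts come ahead of the absolute values. I take the basis set, and the calculation says that in electronic energy in the gas phase, the change from B3LYP-D3(BJ)/def2-SVP to B3LYP-D3(BJ)/def2-TZVP//B3LYP-D3(BJ)/def2-SVP raises the barrier, counted from the separated molecules, by 4.3 kcal/mol. Next the other functional in the original basis set: in electronic energy in the gas phase, the change from B3LYP-D3(BJ)/def2-SVP to PBE0-D3(BJ)/def2-SVP//B3LYP-D3(BJ)/def2-SVP lowers the barrier, counted from the separated molecules, by 1.6 kcal/mol.

Now the barriers themselves, in that order of levels. For the geometry's own level I note a barrier of 14.2 kcal/mol in electronic energy above the separated molecules at B3LYP-D3(BJ)/def2-SVP in the gas phase. The second entry is a barrier of 18.5 kcal/mol in electronic energy above the separated molecules at B3LYP-D3(BJ)/def2-TZVP//B3LYP-D3(BJ)/def2-SVP in the gas phase. The third entry is a barrier of 12.6 kcal/mol in electronic energy above the separated molecules at PBE0-D3(BJ)/def2-SVP//B3LYP-D3(BJ)/def2-SVP in the gas phase.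

What about the reaction energy of this step? I keep the order of levels. Computed for the geometry's own level is a reaction energy of -37.6 kcal/mol in electronic energy between the separate, relaxed molecules of the two sides at B3LYP-D3(BJ)/def2-SVP in the gas phase. Then comes a reaction energy of -29.6 kcal/mol in electronic energy between the separate, relaxed molecules of the two sides at B3LYP-D3(BJ)/def2-TZVP//B3LYP-D3(BJ)/def2-SVP in the gas phase. I close the list with a reaction energy of -46.2 kcal/mol in electronic energy between the separate, relaxed molecules of the two sides at PBE0-D3(BJ)/def2-SVP//B3LYP-D3(BJ)/def2-SVP in the gas phase. Outside that comparison, ωB97M-V/def2-TZVP, which benchmarks usually find more accurate, gives this step a barrier of 20.6 kcal/mol and a reaction energy of -38.8 kcal/mol on the same geometries.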